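Two methoxy groups and an allyl chain on boron, a trifluoromethyl group on the carbonyl carbon: that's what the drawing puts at the reacting atoms in `CO[B:2](OC)[CH2:6][CH:9]=[CH2:1].FC(F)(F)[CH:5]=[O:7]>>CO[B:2](OC)[O:7][C@@H:5](C(F)(F)F)[CH2:1][CH:9]=[CH2:6]`.

The step drawn here, read from left to right, is an allylboration of an aldehyde.

Left side, two molecules. One is dimethyl allylboronate, `[CH2:1]=[CH:9][CH2:6][B:2](OC)OC`: B2 is bonded to the methylene C6, C6 to C9, and C9 is double-bonded to the terminal methylene C1. The other is trifluoroacetaldehyde, `[O:7]=[CH:5]C(F)(F)F`: its carbonyl carbon C5 bears one hydrogen and is double-bonded to O7. Right side, one molecule, `[CH2:6]=[CH:9][CH2:1][C@@H:5]([O:7][B:2](OC)OC)C(F)(F)F`, a borate ester in which B2 is bonded to O7 and O7 to C5. In the product C5 carries a hydrogen, the trifluoromethyl group and C1, and it's drawn as a stereocentre. C1 is now a methylene joined to C9, and C6 is now the terminal methylene. New on the product side: C1-C5 and B2-O7. Gone: C6-B2. C9-C6 rises to a double bond. C1-C9 drops to a single bond, and O7-C5 drops to a single bond as well.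

The two levels differ in how the energy is computed, not in the structures: the geometries are those of B3LYP-D3(BJ)/def2-SVP; the comparison is of electronic energies in the gas phase; a reaction energy is the difference between the separate, relaxed molecules of the two sides.

At B3LYP-D3(BJ)/def2-SVP this step's reaction energy is -56.7 kcal/mol; at B3LYP-D3(BJ)/def2-TZVP it is -50.4 kcal/mol: the reaction energy shifts by +6.3 kcal/mol.

In this class, with 98 steps counted, the shift has its median at +6.1 kcal/mol; +5.1 kcal/mol to +6.9 kcal/mol holds eight of ten; this step, one of those counted, lies inside that span.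

With a further step of this class in hand, add 6.1 kcal/mol to the value at B3LYP-D3(BJ)/def2-SVP, and the result estimates that step's reaction energy at B3LYP-D3(BJ)/def2-TZVP, give or take 1.0 kcal/mol, that span's farthest reach from its median; what the margin covers is the shift's spread among the counted steps, not the error of either level.

On this step: -56.7 kcal/mol plus 6.1 kcal/mol gives -50.6 kcal/mol, against -50.4 kcal/mol at B3LYP-D3(BJ)/def2-TZVP; the difference, 0.2 kcal/mol, is inside the margin.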